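Question: what does "the barrier" mean for the cycloaddition of `Brc1ccoc1` with `C=CC(=O)NC`, and how does its value depend on the kind of energy and on the starting point of the count?

The step is `Br[c:7]1[cH:3][cH:4]o[cH:6]1.CNC(=O)[CH:2]=[CH2:5]>>CNC(=O)[C@@H:2]1[C@H:6]2O[C@H:4]([CH:3]=[C:7]2Br)[CH2:5]1`. In the five-membered ring of the furan, C4 and C6 both stand next to the ring oxygen, and the bromine sits on C7, the neighbour of C6. In the alkene, C2 bears the N-methylamide group and C5 is a methylene end. C4-C5 forms and C6-C2 forms. C3-C7 rises to a double bond, while C4-C3, C7-C6 and C5-C2 each drop to a single bond. The reacting atoms form a ring of six at the transition state, which is endo, with the amide carbonyl group s-cis to the reacting C5-C2 double bond.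

The forecaster reasoned that the furan would have to give up the stabilisation of its cyclic conjugation, which should make the climb harder than for an open-chain diene. It reasoned that the product should for the same cause be only weakly bound. The forecaster judged the bromine to be of no help to the addition. The forecaster thought the amide nitrogen would damp the effect of the carbonyl group on the alkene, so that the barrier should lie somewhat above that of an acrylic ester.

The convention comes before any energy: unless something else is named, an energy here is an electronic energy at ωB97M-V/def2-TZVP on geometries from B3LYP-D3(BJ)/def2-SVP in the gas phase, and a barrier is counted from the separated molecules. For the saddle point the calculation gives a barrier of 17.4 kcal/mol in electronic energy above the separated molecules at ωB97M-V/def2-TZVP//B3LYP-D3(BJ)/def2-SVP in the gas phase. On the height of the climb, the blind forecast of 20.0 kcal/mol for the barrier in electronic energy above the separated molecules at ωB97M-V/def2-TZVP//B3LYP-D3(BJ)/def2-SVP in the gas phase was 2.6 kcal/mol too high. The product side comes out with a reaction energy of -17.2 kcal/mol in electronic energy between the separate, relaxed molecules of the two sides at ωB97M-V/def2-TZVP//B3LYP-D3(BJ)/def2-SVP in the gas phase. The blind forecast of -12.0 kcal/mol for the reaction energy in electronic energy between the separate, relaxed molecules of the two sides at ωB97M-V/def2-TZVP//B3LYP-D3(BJ)/def2-SVP in the gas phase was 5.2 kcal/mol too high.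

Now the kind of energy. Going from electronic energy to electronic energy with zero-point energy at B3LYP-D3(BJ)/def2-SVP in the gas phase raises the barrier, counted from the separated molecules, by 1.3 kcal/mol. The enthalpy of activation is the difference in enthalpy between the transition state and the chosen starting point, that is, the electronic energy with zero-point and thermal contributions. Going from electronic energy to enthalpy at B3LYP-D3(BJ)/def2-SVP in the gas phase moves the barrier, counted from the separated molecules, by 0.6 kcal/mol, which counts as about the same. For the free energy, going from electronic energy to free energy (harmonic, 1 atm) at B3LYP-D3(BJ)/def2-SVP in the gas phase raises the barrier, counted from the separated molecules, by 14.7 kcal/mol. With the low modes treated after Grimme and the standard state changed, the same saddle point has a barrier of 30.9 kcal/mol in free energy (low modes after Grimme, 1 M) above the separated molecules at ωB97M-V/def2-TZVP//B3LYP-D3(BJ)/def2-SVP in the gas phase.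

Then the starting point of the count. The two partners form a complex, and from it the computed value is a barrier of 23.7 kcal/mol in electronic energy above the complex of the two partners at ωB97M-V/def2-TZVP//B3LYP-D3(BJ)/def2-SVP in the gas phase. In free energy from that same zero one finds a barrier of 26.0 kcal/mol in free energy (low modes after Grimme, 1 M) above the complex of the two partners at ωB97M-V/def2-TZVP//B3LYP-D3(BJ)/def2-SVP in the gas phase.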